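Which bonds have to be made and broken here, and between which labelled atoms? Read them off the drawing: `C/[N+:8]([CH2-:1])=[CH:7]\C#N.C[C:5]#[C:2]CO>>C[N:8]1[CH2:1][C:2](CO)=[C:5](C)[C@@H:7]1C#N`. The step drawn here, read from left to right, is a 1,3-dipolar cycloaddition of an azomethine ylide to an alkyne.

You have two molecules on the left. The azomethine ylide has its positive charge on N8 and its negative charge on the methylene carbon C1. N8 also carries a methyl group and is double-bonded to C7, which bears a hydrogen and the cyano group. The alkyne is a chain of four carbons with a hydroxyl group at one end. C5 and C2 are its triple-bonded pair: C5 carries a methyl group, C2 a hydroxymethyl group.

On the right stands one neutral molecule, with a five-membered ring of one nitrogen and four carbons. What is new there? C7-C5 is a new bond, and C1-C2 is a new bond. What is gone? No bond is lost outright. C5-C2, triple on the left, is double on the right, and the double bond between C7 and the nitrogen is a single bond. And what sits at C7 now? It bears its hydrogen, its cyano group and C5, and it is a stereocentre, drawn with one configuration.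

The two levels differ in how the energy is computed, not in the structures: the geometries are those of B3LYP-D3(BJ)/def2-SVP; each reaction energy is taken between the separate, relaxed molecules of the two sides; all energies are electronic energies in the gas phase. The reaction energy of this step is -64.8 kcal/mol at B3LYP/def2-SVP, -73.0 kcal/mol at B3LYP-D3(BJ)/def2-SVP; the shift is -8.2 kcal/mol. For this class (482 counted steps), the same change of level shifts the reaction energy by -7.4 kcal/mol in the median, by -9.2 kcal/mol to -6.0 kcal/mol in eight of ten; among those counted, this step lies inside that span. As to a further step of the class, the class's rule gives that step's reaction energy at B3LYP-D3(BJ)/def2-SVP as the one at B3LYP/def2-SVP less 7.4 kcal/mol, usually to within 1.8 kcal/mol, that span's farthest reach from its median; the margin is on the shift between the two levels alone, not on how accurate either level is. Worked on this step, -64.8 kcal/mol less 7.4 kcal/mol makes -72.2 kcal/mol; the calculation at B3LYP-D3(BJ)/def2-SVP has -73.0 kcal/mol; the difference, 0.8 kcal/mol, is inside the margin.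

How often such an estimate holds was counted on some computed cases of the class; for further cases it may hold less often.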